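Consider what a forecaster had in hand for this case: the structures, the bonds that change, the level, the medium and the question, with no number from the calculation. The reaction as drawn is `COC(=O)C(C)(C)[c:8]1[n:6][s:2][c:9](=O)[o:7]1>>COC(=O)C(C)(C)[C:8]#[N+:6][S-:2].O=[C:9]=[O:7]`. As drawn, from left to right, this step is a loss of carbon dioxide from a 1,3,4-oxathiazol-2-one to a nitrile sulfide. The reactant is a five-membered ring that carries a carbonyl group on one ring carbon and, on the other ring carbon, a quaternary carbon bearing two methyl groups and the ester group. In the drawing, C8-O7 and S2-C9 break. On the right, C8 and N6 are joined by a triple bond, N6 carries a formal positive charge and S2 a formal negative one, while C9 leaves with O7 as carbon dioxide. The drawing gives neither the height of the barrier nor the geometry of the transition state, and those were the questions put to the forecaster.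

The forecaster reasoned that a simultaneous break of the sigma bonds in exchange for pi bonds alone would be costly. From that cost it guessed a figure for the barrier. The forecaster thought the sulfur-carbon bond the longer and weaker of the two. It reasoned that the carbonyl carbon attached to it would be well on its way to carbon dioxide once that bond loosened. That bond should therefore run ahead and stretch considerably by the transition state. The carbon-oxygen bond should lag, with a stretch of its own. It guessed a length for each bond at the transition state. The forecaster pictured both bonds well extended at that point and the nitrile sulfide not yet linear. It also weighed the electronic energy change for the fragmentation. It concluded that the transition state would be central.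

What follows is electronic energy at ωB97M-V/def2-TZVP on geometries from B3LYP-D3(BJ)/def2-SVP in the gas phase, with each barrier counted from the minimum at the reactant end of the path, wherever nothing else is named. The height of the climb comes next, and the calculation places it at a 39.9 kcal/mol barrier in electronic energy above the minimum at the reactant end of the path at ωB97M-V/def2-TZVP//B3LYP-D3(BJ)/def2-SVP in the gas phase. The blind forecast of 33.0 kcal/mol for the barrier in electronic energy above the minimum at the reactant end of the path at ωB97M-V/def2-TZVP//B3LYP-D3(BJ)/def2-SVP in the gas phase proved 6.9 kcal/mol too low. The two ends of the path are separated by a reaction energy that comes to 18.8 kcal/mol in electronic energy between the minima at the two ends of the path at ωB97M-V/def2-TZVP//B3LYP-D3(BJ)/def2-SVP in the gas phase.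

Now the geometry of the two breaking bonds. For the carbon-oxygen bond the computed path runs from C8-O7 at 1.36 Å at the reactant end of the path to C8-O7 at 2.06 Å at the transition state. The forecast of 1.85 Å for C8-O7 proved 0.21 Å too short. The sulfur-carbon bond goes from S2-C9 at 1.79 Å at the reactant end of the path to S2-C9 at 2.20 Å at the transition state. The forecast of 2.45 Å for S2-C9 proved 0.25 Å too long.

Lengths alone leave open how much of each bond remains. Bond orders are Wiberg bond orders in the IAO basis and charges are IAO charges, at B3LYP-D3(BJ)/def2-SVP. On this measure, the bond order of S2-C9 at the transition state, 0.53, is larger than that of C8-O7, 0.25. The saddle point also shows a bond order of 2.30 for C8-N6 at the transition state and a bond order of 1.55 for C9-O7. Two ring atoms are worth following along the path. S2 goes from a charge of 0.34 e on S2 at the reactant end of the path to a charge of 0.08 e on S2 at the transition state. O7 goes from a charge of -0.30 e on O7 at the reactant end of the path to a charge of -0.45 e on O7 at the transition state.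

The optimised transition state has a single imaginary frequency of 396i cm-1, and of the stretching of the two breaking bonds in the imaginary mode, C8-O7 makes up 61%. Along the path the bonds change in one stage, and along the path S2-C9 lags behind C8-O7. How far have the bonds come at the saddle point? C8-O7 has made 76% of its change in bond order at the transition state, and S2-C9 has made 50% of its change in bond order. The guess that the sulfur-carbon bond would run ahead of the carbon-oxygen bond does not hold. The two breaking bonds have made 63% of their change in bond order on average. The blind forecast that the transition state would be central does not hold: the transition state is late.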